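Which bonds change in the step `COc1ccccc1[C:7](=[CH2:1])[CH2:8][S@+:3](C)[CH2-:5]>>COc1ccccc1[C:7]([CH2:1][CH2:5][S:3]C)=[CH2:8]`, and how high is its barrier?

The bond C1-C5 has to be made and the bond C8-S3 has to be broken. The step drawn here, read from left to right, is a [2,3]-sigmatropic rearrangement of an allylic sulfonium or ammonium ylide. In the reactant, S3 carries the formal positive charge and is bonded to three carbons: C8, C5 and a methyl group. C5 is a methylene carbon with the formal negative charge. C8 is a methylene carbon joined to C7, and C7 is doubly bonded to the terminal methylene carbon C1. C7 also bears a benzene ring whose methoxy group stands ortho to C7. At the saddle point the reacting atoms form a ring of five atoms. In the product, C1-C5 is a new bond, C7-C8 rises to a double bond and C1-C7 drops to a single bond. C8 is now the terminal methylene carbon, C1 and C5 make up a two-carbon chain between C7 and S3, and S3, a neutral sulfide sulfur, bears C5 and the methyl group.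

Gas phase, electronic energies, barriers from the reactant at its lowest located minimum; the geometries come from B3LYP-D3(BJ)/def2-SVP. This step's barrier is 2.7 kcal/mol at B3LYP-D3(BJ)/def2-SVP and 6.9 kcal/mol at ωB97M-V/def2-TZVP: it moves by +4.2 kcal/mol. The median move among 67 steps of its class computed alike is +6.1 kcal/mol; the middle eight tenths reach from +4.2 kcal/mol to +8.8 kcal/mol: this step lies at the lower edge of that span. For a next step of this class computed alike, add the class's median to its barrier at B3LYP-D3(BJ)/def2-SVP and allow 2.7 kcal/mol either way for the barrier at ωB97M-V/def2-TZVP: no fewer than eight of ten counted steps lay within the allowance. By themselves this step's two barriers differ by 4.2 kcal/mol; the median puts the sum at 8.8 kcal/mol, a distance of 1.9 kcal/mol: within the allowance. This step is one of the 67 steps counted.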